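How far can the median barrier of a class stand in for the barrier of one reaction that belongs to it? The test case is an isomerisation of one molecule, `C/[N:3]=[C:6](\C)[C:7](C)(N)[OH:1]>>C[N:3]1[C:6](C)([OH:1])[C:7]1(C)N`. In the reactant `C/[N:3]=[C:6](\C)[C:7](C)(N)[OH:1]`, N3 is doubly bonded to C6, and C6 is singly bonded to C7. C7 bears a methyl group, an amino group and the hydroxyl oxygen O1. In the product `C[N:3]1[C:6](C)([OH:1])[C:7]1(C)N`, N3, C6 and C7 make up a three-membered ring, and the hydroxyl group sits on C6. Reading one drawing against the other gives the bookkeeping. C7-N3 forms and closes the ring. C6-O1 forms. C7-O1 breaks, so the oxygen has moved from one carbon to its neighbour. C6-N3 drops to a single bond. The reacting atoms N3, C6, C7 and O1 form a ring of four atoms at the transition state.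

To which set of reactions does this event belong, and over how many of them are its statistics counted? What makes these reactions one class: C7-N3 and C6-O1 form, C7-O1 breaks, and C6-N3 changes its bond order; one reactant molecule; the RGD1 data set, computed anew at B3LYP-D3(BJ)/def2-SVP. Nothing else is shared by rule. The numbers of the class are counted over 47 of the reactions of this class from the RGD1 data set that we have computed anew, each with a path of our own that joins its two ends.

A convention for the energies is needed at this point: what follows is electronic energy at ωB97M-V/def2-TZVP on geometries from B3LYP-D3(BJ)/def2-SVP in the gas phase wherever nothing else is named, with each barrier counted from the minimum at the reactant end of the path. Over the counted reactions the calculations yield a median barrier of the class of 63.2 kcal/mol in electronic energy above the minimum at the reactant end of the path. Toward the upper end of the distribution stands a 90th-percentile barrier of the class of 82.3 kcal/mol.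

What does the card say about the present molecule when this molecule itself is withheld from the statistics? For the barrier, the class card's estimate of 64.5 kcal/mol for the barrier in electronic energy above the minimum at the reactant end of the path at ωB97M-V/def2-TZVP//B3LYP-D3(BJ)/def2-SVP in the gas phase, made without this reaction, came out 11.9 kcal/mol too high. How reliable is such an estimate across the set? Repeating the procedure through the set leaves a mean absolute error of 12.3 kcal/mol for the card's own estimate of the barrier in electronic energy (the median of the other members), each member left out in turn. As a count of close hits, for 2% of the members the left-out estimate lies within two kcal/mol of the calculated barrier.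

The reaction's own path, followed from the reactant minimum to the saddle point, has a barrier of 52.6 kcal/mol in electronic energy above the minimum at the reactant end of the path at ωB97M-V/def2-TZVP//B3LYP-D3(BJ)/def2-SVP in the gas phase. From one end of the path to the other the calculation finds a reaction energy of 14.6 kcal/mol in electronic energy between the minima at the two ends of the path at ωB97M-V/def2-TZVP//B3LYP-D3(BJ)/def2-SVP in the gas phase.

Can the geometry of the saddle point be estimated in the same way as the energy? The transition states counted on the card show a median C7-N3 length of 2.21 Å at the transition states of the class, a median C6-O1 length of 1.72 Å and a median C7-O1 length of 2.18 Å. For the ring-closing bond, the class card's estimate of 2.18 Å for C7-N3 at the transition state, made without this reaction, came out 0.14 Å too short. For the new bond to oxygen, the class card's estimate of 1.72 Å for C6-O1 at the transition state, made without this reaction, came out 0.06 Å too long. For the bond that oxygen gives up, the class card's estimate of 2.17 Å for C7-O1 at the transition state, made without this reaction, came out 0.04 Å too short. The optimised saddle point of this reaction itself has lengths of 2.32 Å for C7-N3 and 1.66 Å for C6-O1 and 2.21 Å for C7-O1 at the transition state.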